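How far along its path does the saddle point of this step lie, and does the step stand with the others of its class?

The bonds to be made in `C/[N:9]=[N+:6](\C)[N-:5]C.c1coc([C:7]#[CH:8])n1>>C[N:9]1[N:6](C)[N:5](C)[C:7](c2ncco2)=[CH:8]1` are N9-C8 and N5-C7. The step drawn here, read from left to right, is a 1,3-dipolar cycloaddition of an azimine to an alkyne.

Let us take the two molecules in turn. The azimine `C/[N:9]=[N+:6](\C)[N-:5]C` is an open chain of three nitrogens, N9, N6 and N5, and each of the three carries one methyl group. N9 is double-bonded to N6, N6 bears the formal positive charge, and N5 bears the formal negative charge. The alkyne `c1coc([C:7]#[CH:8])n1` has its triple bond between C7 and C8. C8 is the end of the alkyne and carries one hydrogen. C7 carries an oxazole ring, joined through the ring carbon that stands between the ring oxygen and the ring nitrogen.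

Now to the new bonds. Each new bond joins an end of the nitrogen chain to an alkyne carbon. N9, with its methyl group and its double bond to N6, goes to C8, the carbon with the hydrogen. N5, with its methyl group and the negative charge, goes to C7, the carbon with the oxazole ring. The central N6 takes no new partner, and its methyl group stands next to both reacting nitrogens.

The product is `C[N:9]1[N:6](C)[N:5](C)[C:7](c2ncco2)=[CH:8]1`. In it, N9-C8 and N5-C7 are new bonds, N9-N6 drops to a single bond, and C8-C7 drops to a double bond. No bond is lost from either molecule, and no group leaves. The chain and the two alkyne carbons have closed into one ring that runs from N9 through N6, N5, C7 and C8 back to N9. All three nitrogens still carry their methyl groups, C8 still carries its hydrogen, and C7 still carries the oxazole ring, whose ring carbon now stands one atom away from N5. The formal charges on N6 and N5 are gone from the drawn product. At the saddle point, the reacting atoms N9, N6, N5, C7 and C8 form a ring of five atoms.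

Energies are electronic, at B3LYP-D3(BJ)/def2-SVP in the gas phase, counted from the complex of the two partners; how far a bond has come means the share made of its change in Wiberg bond order between the path's two ends. 19.1 kcal/mol up to the saddle point, -50.0 kcal/mol from end to end of the path. At the saddle point N9-C8 measures 1.90 Å (bond order 0.47) and N5-C7 measures 2.52 Å (bond order 0.20). 30%: so far, on the mean, the two forming bonds have come at the saddle point; over 158 steps of the class, computed alike, the median is 30%, and the middle eight tenths run from 28% to 32%: this step lies inside that span. Of these steps the half with a reaction energy of -51.5 kcal/mol or under has its saddle points at a median of 29%, the other half at 30%: within a point of each other: in this class the two halves do not part; this step is of the less downhill half. Three classes, computed alike and ordered by their median reaction energies, each with that median and, behind it, the median of how far the bonds have come at its saddle points: this step's class, 158 steps: -51.5 kcal/mol, 30%; a [2+2] cycloaddition of a ketene with a carbonyl compound to a beta-lactone, 342 steps: -30.7 kcal/mol, 34%; a [1,5]-sigmatropic shift of a silyl group around a cyclopentadiene ring, 152 steps: +1.4 kcal/mol, 51%. In this step's class the bonds have come within 2 points of the class's median in eight of ten or more of the steps: so much to allow for on a next step of the class.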